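In the structures as drawn, `c1cccc(-c2c(C#N)c(n(c(NN)n2)C)=O)[c:9]1[O-:3].Fc1ccc(cc1)[CH2:2][Br:8]>>c1c([CH2:2][O:3][c:9]2c(-c3c(C#N)c(=O)n(c(n3)NN)C)cccc2)ccc(c1)F.[Br-:8]`, O3 bears the formal negative charge and sits on the aryl carbon C9, and the ring carbon next to C9 carries a six-membered ring with two nitrogens, a cyano group, a carbonyl group, a methyl group on nitrogen and a hydrazinyl group. In the other reactant, C2 is a methylene carbon that bears Br8 and a benzene ring with fluorine para to it. One bond forms, O3-C2, and one breaks, C2-Br8.

The drawing shows an SN2 attack on an alkyl halide by an aryloxide.

The forecaster reasoned that the charge on the oxygen would leak into the ring bearing the cyano and carbonyl groups, and that this would raise the barrier. It reasoned that the benzylic carbon would be a good site for attack because the aryl ring should conjugate with it at the transition state. The forecaster thought that bromide would be a good leaving group, and that the para fluorine would change little. The forecaster concluded that a free-energy correction would add to the electronic climb because the partners should tighten at the ordered transition state. For the geometry, the forecaster expected a moderately exothermic step, and it reasoned that the transition state should be central to slightly early and loose. The forecaster expected C2-Br8 to be stretched at the saddle point, and it expected O3-C2 to be clearly longer there than in the product.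

Now the transition state itself. The computed structure has lengths of 2.06 Å for O3-C2 and 2.44 Å for C2-Br8 at the saddle point. Beside these stand a C2-Br8 distance of 1.97 Å in the path's first minimum and an O3-C2 distance of 1.44 Å at the path's end. For the forming bond, the blind forecast of 2.02 Å for O3-C2 in the transition state is 0.04 Å shorter than the calculated value. The forecast of 2.38 Å for C2-Br8 is 0.06 Å shorter than the calculated value.

GFN2-xTB provided the Wiberg bond orders and the charges. The saddle point shows an O3-C2 bond order of 0.28 in the transition structure and a C2-Br8 bond order of 0.49. On the aryl side of O3 stands a C9-O3 bond order of 1.33. Which partner gives electrons? The substrate has given up charge at the transition state, and the fluorobenzyl bromide has taken up charge at the transition state.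

What remains is the height of the barrier.

The origin of the energies and coordinates is OrbMol v2, which is a neural network potential. Numbers mean gas-phase free energy (low modes treated after Grimme, at 298 K and 1 atm), counted from the two partners' complex, except where stated. The step has a 15.4 kcal/mol barrier. The blind guess of 13.0 kcal/mol for the barrier lies 2.4 kcal/mol under the calculated value. The barrier rests on one initial conformer. The potential was trained to match ωB97M-V in def2-TZVPD.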